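`C/[CH:2]=[N+:4](/C)[O-:9].C[C:5](C)=[CH:6]OC(F)(F)F`

Five atoms make up the ring in which the bonds change: C2, N4 and O9 on one molecule, C5 and C6 on the other. The reaction as drawn is `C/[CH:2]=[N+:4](/C)[O-:9].C[C:5](C)=[CH:6]OC(F)(F)F>>C[C@@H:2]1[N:4](C)[O:9][C@H:6](OC(F)(F)F)[C:5]1(C)C`. As drawn, from left to right, this step is a 1,3-dipolar cycloaddition of a nitrone to an alkene.

The molecule `C/[CH:2]=[N+:4](/C)[O-:9]` has a methyl group and a hydrogen on C2. A double bond joins C2 to N4, which carries another methyl group and a positive formal charge, and N4 is bonded to O9, which carries the negative formal charge. The other molecule, `C[C:5](C)=[CH:6]OC(F)(F)F`, has a double bond between C5 and C6. C5 bears two methyl groups, and C6 bears a hydrogen and the trifluoromethoxy group, attached through its oxygen.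

C2 and O9 are the two ends of the three-atom chain C2, N4, O9, with N4 in the middle, and C5 and C6 are the two atoms of the carbon-carbon double bond. Two bonds form, C2-C5 and O9-C6, each joining an end of the chain to an atom of that double bond. C2-N4 and C5-C6 each drop to a single bond. In `C[C@@H:2]1[N:4](C)[O:9][C@H:6](OC(F)(F)F)[C:5]1(C)C`, C2 has four neighbours: its methyl group, its hydrogen, N4 and C5. C5 is bonded to its two methyl groups, C2 and C6, and C6 to O9, C5, its hydrogen and the oxygen of the trifluoromethoxy group. Neither N4 nor O9 carries a formal charge there. On this path the transition state is exo, with the trifluoromethoxy group as the reference group.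

Two conventions hold from here on. For the energies, unless the sentence names something else, read every energy as electronic energy at B3LYP-D3(BJ)/def2-SVP in the gas phase and every barrier as measured from the complex of the two partners. For the bonds, bond orders are Wiberg bond orders in the IAO basis.

How far apart do C2 and C5 stand, and O9 and C6, on the way to the barrier?
At 26% of the stretch of the path in which the bonds change, the electronic energy at B3LYP-D3(BJ)/def2-SVP in the gas phase is 19.6 kcal/mol above the complex of the two partners, with C2-C5 at 2.40 Å (bond order 0.18), O9-C6 at 2.25 Å (0.18).

Where does the transition state lie?
The transition state is reached at 44% of the stretch of the path in which the bonds change.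

How high is it?
The calculation finds a 23.2 kcal/mol barrier at B3LYP-D3(BJ)/def2-SVP in the gas phase, in electronic energy, above the complex of the two partners. Beside it stands a 26.7 kcal/mol barrier at ωB97M-V/def2-TZVP//B3LYP-D3(BJ)/def2-SVP in the gas phase, in electronic energy, above the complex of the two partners.

How far have the two forming bonds come at the transition state?
The two forming bonds have made 38% of their change in bond order at the transition state, on average: by that measure (under 40% early, over 60% late) it is early; where it lies on the way, in per cent of the stretch, is another measure. The path has a single stage.

What do C2-C5 and O9-C6 look like on the far side of the barrier?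
At 97% of the stretch of the path in which the bonds change, the electronic energy at B3LYP-D3(BJ)/def2-SVP in the gas phase is 9.5 kcal/mol below the complex of the two partners, with C2-C5 at 1.61 Å (bond order 0.93), O9-C6 at 1.50 Å (0.92). The point at 97% of that stretch is not the path's end: its energy stands 12.2 kcal/mol above the minimum at the product end of the path. The step has a reaction energy of -21.7 kcal/mol at B3LYP-D3(BJ)/def2-SVP in the gas phase, in electronic energy, between the minima at the two ends of the path.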